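How high is the barrier for this reaction of a nitrophenyl compound, and how far does that figure differ from one calculation to another?

Start with the groups around the reacting atoms in `O=[N+]([O-])c1ccc([C@H:1]([C:5]#[CH:2])[O:7][CH:6]=[CH2:9])cc1>>O=[N+]([O-])c1ccc([CH:1]=[C:5]=[CH:2][CH2:9][CH:6]=[O:7])cc1`. On the left, C1 carries one hydrogen and three further partners: the aryl ring, whose nitro group stands para to C1; the alkyne carbon C5; and the ether oxygen O7. C5 is triple-bonded to C2, a terminal carbon with one hydrogen. O7 links C1 to C6, and C6 is double-bonded to C9, a methylene end. Count along that chain and you meet six atoms in a row: C2, C5, C1, O7, C6, C9. Its two ends, C2 and C9, are unbonded on the left.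

Now the right side. C1 still bears the aryl ring and its hydrogen, but it is double-bonded to C5, and C5 is double-bonded to C2, so these three carbons make an allene. C2 is joined to C9, now a methylene group between the allene and C6. C6 is an aldehyde carbon with O7 as its oxygen.

So the two ends of the chain meet: C9-C2 forms. Walk along the chain from C9 and every link changes in the same step. C9-C6 drops to a single bond, C6-O7 rises to a double bond, O7-C1 breaks, C1-C5 rises to a double bond, and C5-C2 drops to a double bond. The nitro group and the aryl ring are drawn alike on both sides.

Energies are electronic, at B3LYP-D3(BJ)/def2-SVP; the barrier is counted from the minimum at the reactant end of the path; each number in a solvent rests on single points at the gas-phase geometries and is set against the gas phase; 0.5 kcal/mol or less counts as about the same. For this step the calculation gives a barrier of 22.8 kcal/mol in the gas phase. The saddle point is the structure in which C1, C5, C2, C9, C6 and O7 form a ring of six atoms. The conductor-like model lowers the barrier by 0.6 kcal/mol in acetonitrile and lowers it by 0.3 kcal/mol in toluene: the second counts as about the same as in the gas phase. SMD lowers the barrier by 0.9 kcal/mol in acetonitrile and lowers it by 0.9 kcal/mol in toluene. For toluene SMD leaves the barrier 0.6 kcal/mol below the conductor-like model's, the larger of the two gaps between the models. By charge is meant the IAO charge. The labelled atoms are, as drawn, the benzylic carbon C1, the alkyne carbons C5 and C2, the ether oxygen O7 and the vinyl carbons C6 and C9: C9-C2 forms, O7-C1 breaks, C6-O7 and C1-C5 each rise to a double bond, C9-C6 drops to a single bond, and C5-C2 drops to a double bond. At the transition state the labelled atoms bear about as much charge, signs aside, as at the reactant end of the path. Of every 100 steps computed alike whose labelled atoms bear about as much charge, signs aside, at the transition state, acetonitrile in the conductor-like model lowers the barrier in 51, leaves it about the same in 33 and raises it in 16: this step is one of the 51 with the lower barrier; in SMD acetonitrile lowers this step's barrier.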